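The bonds to be made in `C[N-:1][N+:2]#[C:7]C(F)(F)F.CC(=O)O[C:4]1=[CH:8]CCC1>>CC(=O)O[C@:4]12CCC[C@H:8]1[N:1](C)[N:2]=[C:7]2C(F)(F)F` are C7-C4 and N1-C8, and the bonds that lose order are C7-N2 and C4-C8; no pair of atoms bonded in the reactants comes apart. As drawn, from left to right, this step is a 1,3-dipolar cycloaddition of a nitrile imine to an alkene. The nitrile imine `C[N-:1][N+:2]#[C:7]C(F)(F)F` is an open chain: a methyl group on N1, then N2, then C7, which carries a trifluoromethyl group. As drawn, N1 bears a formal negative charge, N2 bears a formal positive charge, and N2 is joined to C7 by a triple bond. The reacting ends of this chain are N1 and C7, with N2 between them. The alkene `CC(=O)O[C:4]1=[CH:8]CCC1` is a five-membered carbocycle, with its double bond between C4 and C8 and three methylene groups completing the ring. Its two alkene carbons differ: C4 carries the oxygen of an acetoxy group and no hydrogen, whereas C8 carries one hydrogen. The pairing as drawn joins the carbon end of the nitrile imine, C7, to the oxygen-bearing C4, and its nitrogen end, N1, to the hydrogen-bearing C8. C7-C4 forms and N1-C8 forms; C7-N2 drops from a triple to a double bond, and C4-C8 drops to a single bond. The product `CC(=O)O[C@:4]12CCC[C@H:8]1[N:1](C)[N:2]=[C:7]2C(F)(F)F` has a new five-membered ring of C4, C7, N2, N1 and C8, fused to the original carbocycle along C4-C8, and it carries no formal charges. In it, C4 bears the acetoxy group, C7 the trifluoromethyl group, N1 the methyl group and C8 its hydrogen. Barriers from the complex of the two partners, in electronic energy, in the gas phase, on geometries optimised at B3LYP-D3(BJ)/def2-SVP. The barriers here count from the complex to which the two molecules first bind: at B3LYP-D3(BJ)/def2-SVP it lies 9.4 kcal/mol below them, and from them the barrier would read -1.1 kcal/mol, a negative number. One caution: in a basis of this size each partner borrows the other's basis functions once the two are close, which lowers the complex and the transition state by a few kcal/mol against the separated molecules (basis-set superposition). From B3LYP-D3(BJ)/def2-SVP to B3LYP-D3(BJ)/def2-TZVP this step's barrier goes from 8.3 kcal/mol to 10.1 kcal/mol: by +1.8 kcal/mol. Its class, 285 steps computed alike, has a median of +0.7 kcal/mol for that change, with eight of ten from +0.1 kcal/mol to +1.5 kcal/mol: this step lies over the upper end of that span. For a next step of this class computed alike: add the class's median to the barrier at B3LYP-D3(BJ)/def2-SVP and allow for 0.8 kcal/mol: in eight of ten or more of these steps the sum lay that near the barrier at B3LYP-D3(BJ)/def2-TZVP. For this step the sum is 9.0 kcal/mol and the barrier at B3LYP-D3(BJ)/def2-TZVP 10.1 kcal/mol: 1.1 kcal/mol apart, outside the allowance; without the median added the miss is 1.8 kcal/mol; this step is itself among the 285 steps counted.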